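`O=[C:6]=[C:4](Cl)Cl.CCC[CH:1]=[O:9]`

Two chlorine atoms sit on C4 of dichloroketene, `O=[C:6]=[C:4](Cl)Cl`, and they are the only groups on that carbon apart from its neighbour C6. C6 carries one doubly bonded oxygen and stands between that oxygen and C4. Butanal, `CCC[CH:1]=[O:9]`, is the other molecule: its carbonyl carbon C1 bears one hydrogen and a straight propyl chain, whose methylene end stands right next to C1, and its carbonyl oxygen O9 bears no group at all. The two molecules join at two places. The chlorine-bearing carbon of dichloroketene bonds to the carbonyl carbon of butanal: C4-C1 forms, and C4-C6 drops to a single bond. The aldehyde oxygen bonds to the central carbon of dichloroketene: C6-O9 forms, and C1-O9 drops to a single bond. The product, `CCC[C@@H:1]1[C:4](Cl)(Cl)[C:6](=O)[O:9]1`, is one molecule with a new four-membered ring. In that ring C1 is now a stereocentre, drawn as one enantiomer, C4 is a saturated carbon, and C6 is the carbonyl carbon of a cyclic ester whose ring oxygen is O9.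

A card (the numbers of one class's reactions, counted together) of this reaction's class rests on 43 reactions that we have computed ourselves; each is, as drawn, a [2+2] cycloaddition of a ketene with a carbonyl compound to a beta-lactone; these reactions all pair dichloroketene, or a ketene with a methyl group and a further group on its end carbon, with an aliphatic aldehyde. The level is ωB97M-V/def2-TZVP//B3LYP-D3(BJ)/def2-SVP in the gas phase, the energies are electronic, and a barrier counts from the separated molecules. 20.5 kcal/mol is the card's median barrier, and 14.8 kcal/mol to 26.1 kcal/mol holds eight of ten of its barriers. As an estimate for a member left out, the median of the others has a mean absolute error of 3.4 kcal/mol; for 37% of the members it lies within two kcal/mol. Left out in its turn, this reaction is given 20.3 kcal/mol. The barrier that the calculation finds for this reaction is 20.7 kcal/mol. Among the card's barriers this one lies inside the span that holds eight of ten. The estimate is 0.4 kcal/mol too low; this miss is smaller than the card's mean error, 3.4 kcal/mol. At the saddle point, for C4-C1 eight of ten of the card's reactions have 2.11 Å to 2.60 Å, the card estimates 2.39 Å, and the calculation gives 2.58 Å; for C6-O9 eight of ten of the card's reactions have 1.58 Å to 2.08 Å, the card estimates 1.86 Å, and the calculation gives 1.57 Å.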